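`C[C:1]1(C)[C:8](Oc2ccccc2)=[CH:2][CH2:6][S:5]1(=O)=O`

We have two bonds to break, C1-S5 and C6-S5, and the drawing on the board is `C[C:1]1(C)[C:8](Oc2ccccc2)=[CH:2][CH2:6][S:5]1(=O)=O>>C[C:1](C)=[C:8](Oc1ccccc1)[CH:2]=[CH2:6].O=[S:5]=O`. Let us read the left side slowly. The ring has five atoms: S5, which carries two oxygens, C1 with its two methyl groups, C8 with the phenoxy group, then C2 and C6. C8 and C2 share the double bond as drawn. On the right side, C1-C8 rises to a double bond, C2-C6 rises to a double bond, and C8-C2 drops to a single bond, while S5 leaves with its two oxygens.

The step drawn here, read from left to right, is a cheletropic loss of sulfur dioxide from a 3-sulfolene to a diene.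

So we have two questions for the board. How high is the saddle point of this step above the ring, and what is the energy of the step from end to end? And how far does each number differ from one level to another?

We locate the saddle point and the minima on both sides by optimising at B3LYP-D3(BJ)/def2-SVP, and each other level is a single point on those geometries. Here the level is B3LYP-D3(BJ)/def2-SVP in the gas phase, energies are told in electronic energy and a barrier is measured from the reactant at its lowest located minimum, save where something else is named. We begin with the level of the geometries, where the calculation gives an 18.9 kcal/mol barrier at B3LYP-D3(BJ)/def2-SVP in the gas phase, in electronic energy, above the reactant at its lowest located minimum. For the whole step we write down a 10.1 kcal/mol reaction energy at B3LYP-D3(BJ)/def2-SVP in the gas phase, in electronic energy, between the separate, relaxed molecules of the two sides.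

Now we keep the same functional and take another basis set. The climb to the saddle point comes out as a 24.9 kcal/mol barrier at B3LYP-D3(BJ)/def2-TZVP//B3LYP-D3(BJ)/def2-SVP in the gas phase, in electronic energy, above the reactant at its lowest located minimum. Set against B3LYP-D3(BJ)/def2-SVP, B3LYP-D3(BJ)/def2-TZVP//B3LYP-D3(BJ)/def2-SVP raises the barrier, counted from the reactant at its lowest located minimum, by 6.0 kcal/mol; both barriers are in electronic energy in the gas phase. Beside it on the board goes a 12.7 kcal/mol reaction energy at B3LYP-D3(BJ)/def2-TZVP//B3LYP-D3(BJ)/def2-SVP in the gas phase, in electronic energy, between the separate, relaxed molecules of the two sides.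

Next we take another functional with its own basis set. Here the saddle point stands at a 30.4 kcal/mol barrier at M06-2X/6-31G(d)//B3LYP-D3(BJ)/def2-SVP in the gas phase, in electronic energy, above the reactant at its lowest located minimum. Set against B3LYP-D3(BJ)/def2-SVP, M06-2X/6-31G(d)//B3LYP-D3(BJ)/def2-SVP raises the barrier, counted from the reactant at its lowest located minimum, by 11.5 kcal/mol; both barriers are in electronic energy in the gas phase. For the two ends of the step we note a 17.5 kcal/mol reaction energy at M06-2X/6-31G(d)//B3LYP-D3(BJ)/def2-SVP in the gas phase, in electronic energy, between the separate, relaxed molecules of the two sides.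

Two levels remain, each with its own functional and basis set. We take ωB97X-D/6-311+G(d,p) and find a 29.7 kcal/mol barrier at ωB97X-D/6-311+G(d,p)//B3LYP-D3(BJ)/def2-SVP in the gas phase, in electronic energy, above the reactant at its lowest located minimum. Set against B3LYP-D3(BJ)/def2-SVP, ωB97X-D/6-311+G(d,p)//B3LYP-D3(BJ)/def2-SVP raises the barrier, counted from the reactant at its lowest located minimum, by 10.8 kcal/mol; both barriers are in electronic energy in the gas phase. The whole step here carries a 13.6 kcal/mol reaction energy at ωB97X-D/6-311+G(d,p)//B3LYP-D3(BJ)/def2-SVP in the gas phase, in electronic energy, between the separate, relaxed molecules of the two sides.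

That leaves ωB97M-V/def2-TZVP, and we write up a 34.9 kcal/mol barrier at ωB97M-V/def2-TZVP//B3LYP-D3(BJ)/def2-SVP in the gas phase, in electronic energy, above the reactant at its lowest located minimum. The ends of the step stand on the board with an 18.5 kcal/mol reaction energy at ωB97M-V/def2-TZVP//B3LYP-D3(BJ)/def2-SVP in the gas phase, in electronic energy, between the separate, relaxed molecules of the two sides. Set against B3LYP-D3(BJ)/def2-SVP, ωB97M-V/def2-TZVP//B3LYP-D3(BJ)/def2-SVP raises the barrier, counted from the reactant at its lowest located minimum, by 16.0 kcal/mol; both barriers are in electronic energy in the gas phase.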